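`c1(cccn2c1nc(c2)C[N:8](Cc1[nH]c(=O)c2c(n1)cccc2)CC)C.[CH2:1]([Br:6])C=C`

Two bonds are in question in this step, N8-C1 and C1-Br6, and the drawing carries both labels: `c1(cccn2c1nc(c2)C[N:8](Cc1[nH]c(=O)c2c(n1)cccc2)CC)C.[CH2:1]([Br:6])C=C>>C=C[CH2:1][N@@+:8](CC)(Cc1cn2cccc(C)c2n1)Cc1nc2ccccc2c(=O)[nH]1.[Br-:6]`. N8-C1 forms and C1-Br6 breaks. The step is a halide displacement at carbon by a tertiary amine.

What sits on the reacting atoms? N8 in the substrate carries an ethyl group and two methylene groups, each leading on to a fused pair of rings. C1 in the allyl bromide is a methylene group between Br6 and a vinyl group. In the product, N8 bears four carbon groups and a formal positive charge, and Br6 stands alone as bromide. C1 keeps its two hydrogens and its vinyl group on both sides of the arrow, and the ethyl group and both methylene arms on N8 appear unchanged.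

The drawing gives no length for either bond at the transition state, no measure of how much of each is present there, and no height for the step. Each of these has to be asked in turn. Two reference lengths come first: the optimised structures have a C1-Br6 distance of 1.97 Å at the reactant end of the path and an N8-C1 distance of 1.53 Å in the path's last minimum. And between those two pictures? The saddle point shows 1.98 Å for N8-C1 and 2.62 Å for C1-Br6 in the transition structure.

How much of each bond is present in that structure? The charges and the Wiberg bond orders come from GFN2-xTB. The computation shows N8-C1 with a bond order of 0.37 at the saddle, beside C1-Br6 with a bond order of 0.41.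

Which partner supplies the electrons for the new bond? The substrate has given up charge at the saddle point, and the allyl bromide has taken up charge at the saddle point.

One question remains: how high is this step? For the energy, energies are gas-phase free energy (298 K, 1 atm, Grimme's treatment of low modes), measured from the separate molecules, if nothing else is said. OrbMol v2 (a neural network potential) produced the coordinates and energies. This step has a barrier of 37.2 kcal/mol. A single initial conformer lies behind the barrier. The potential mimics ωB97M-V/def2-TZVPD.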